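Notes for later, worked from the drawings alone. At the reactant end of the path nothing has changed yet: two molecules, every bond as drawn. The whole step: `[CH:1]#[N+:9][CH2-:3].C1COC([C:2]#[CH:8])O1>>C1COC([C:2]2=[CH:8][CH2:3][N:9]=[CH:1]2)O1`. The step drawn here, read from left to right, is a 1,3-dipolar cycloaddition of a nitrile ylide to an alkyne.

Left-hand partner: `[CH:1]#[N+:9][CH2-:3]`. Three heavy atoms in a row, C1, N9, C3. C1 carries one hydrogen and a triple bond to N9. N9 carries the formal plus charge and is bonded to those two carbons alone. C3 is a methylene end, with two hydrogens and the formal minus charge, joined to N9 by a single bond. Hydrogen is the one substituent anywhere on this ylide.

Second partner: `C1COC([C:2]#[CH:8])O1`. The alkyne is C2 and C8, with the triple bond between them. C8 is the terminal carbon and carries one hydrogen. C2 is bonded directly to a carbon of a dioxolane ring. The dioxolane is a five-membered ring of three carbons and two oxygens. Its carbon on the alkyne is an acetal carbon, holding both oxygens and one hydrogen. Each oxygen is thus two bonds from C2.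

Now the bonds. Two bonds form, C1-C2 and C3-C8, and none is drawn as breaking. C1, the hydrogen-bearing end of the ylide, joins C2, the alkyne carbon with the dioxolane on it. C3, the methylene end, joins C8, the terminal alkyne carbon. Both ends of the ylide reach both ends of the alkyne, so a ring closes through N9. The product is one molecule with a new five-membered ring of four carbons and one nitrogen. Going round it: C1, C2, C8, C3, N9, back to C1.

C2-C8 is drawn triple on the left and double on the right. The ylide's triple bond is drawn double in the product as well. The formal charges of the ylide are gone, and the product is neutral at every atom as drawn. In the product C1 and C8 each keep their hydrogen, and C3 keeps its two as a ring methylene between N9 and C8. The dioxolane stays on C2 with its own ring unchanged.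

Energies are electronic, at B3LYP-D3(BJ)/def2-SVP in the gas phase, counted from the complex of the two partners; how far a bond has come means the share made of its change in Wiberg bond order between the path's two ends. 8.7 kcal/mol up to the saddle point, -91.1 kcal/mol from end to end of the path. At the saddle point C1-C2 measures 2.40 Å (bond order 0.20) and C3-C8 measures 2.54 Å (bond order 0.20). 19%: so far, on the mean, the two forming bonds have come at the saddle point; over 207 steps of the class, computed alike, the median is 19%, and the middle eight tenths run from 16% to 20%: this step lies at that median. These steps split at their median reaction energy, -86.8 kcal/mol: the more downhill half has its saddle points at a median of 18%, the other half at 19%: within a point of each other: in this class the two halves do not part; this step is of the more downhill half. Three classes, computed alike and ordered by their median reaction energies, each with that median and, behind it, the median of how far the bonds have come at its saddle points: this step's own class, 207 steps: -86.8 kcal/mol, 19%; 37 steps of the kind a [2+2] cycloaddition of two ketenes to a cyclobutane-1,3-dione: -27.5 kcal/mol, 39%; 36 steps of the kind a [2+2] cycloreversion of a beta-lactam to an alkene and an isocyanate: +13.8 kcal/mol, 66%. Eight of ten or more of the steps of this step's class keep within 3 points of its median; allow for as much on a next step of the class.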